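Question: for the step drawn below, what does each further level of theory do to the barrier when the structures stay those of one optimisation?

The step is `CC(=O)[C:5](C(C)=O)=[S+:4][O-:9].CC(=O)[C:7]#[CH:2]>>CC(=O)[C:5]1(C(C)=O)[S:4][O:9][C:7](C(C)=O)=[CH:2]1`. On the left, C5 carries two acetyl groups and is double-bonded to S4. S4 bears a formal positive charge and is bonded to O9, which bears a formal negative charge. The second molecule carries one acetyl group on C7, and C7 is triple-bonded to C2, which carries a hydrogen. The chain of C5, S4 and O9 therefore has C5 and O9 as its two ends, and the alkyne offers C2 and C7 to them.

Reading across the arrow, two bonds form: C5-C2 and O9-C7. C5-S4 drops to a single bond, and C2-C7 is a double bond in the product. The product is a ring of five atoms, C5, S4, O9, C7 and C2, with formal charges gone from S4 and O9. C5 keeps both acetyl groups and C7 keeps its own. C2 keeps its hydrogen.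

The step drawn here, read from left to right, is a 1,3-dipolar cycloaddition of a sulfine (a thiocarbonyl oxide) to an alkyne.

At the saddle point of this step the reacting atoms form a ring of five atoms. That saddle point and the minima on both sides were optimised at B3LYP-D3(BJ)/def2-SVP. The other three levels are single points on those structures. How high is the barrier at each level, and what does going from the geometry's own level to each of the others do to that number? Unless the sentence names something else, read every energy as electronic energy at B3LYP-D3(BJ)/def2-SVP in the gas phase and every barrier as measured from the separated molecules.

The shifts come before the barriers. The step from the geometry's own level to B3LYP/def2-SVP stays within one basis set. Here, set against B3LYP-D3(BJ)/def2-SVP, B3LYP/def2-SVP//B3LYP-D3(BJ)/def2-SVP raises the barrier, counted from the separated molecules, by 8.9 kcal/mol; both barriers are in electronic energy in the gas phase. The remaining two levels share a basis set with each other. For the first of this pair, set against B3LYP-D3(BJ)/def2-SVP, ωB97M-V/def2-TZVP//B3LYP-D3(BJ)/def2-SVP raises the barrier, counted from the separated molecules, by 9.3 kcal/mol; both barriers are in electronic energy in the gas phase. For the second, set against B3LYP-D3(BJ)/def2-SVP, ωB97X-D/def2-TZVP//B3LYP-D3(BJ)/def2-SVP raises the barrier, counted from the separated molecules, by 11.6 kcal/mol; both barriers are in electronic energy in the gas phase.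

What, then, are the barriers themselves? The reference for all three shifts is a barrier that comes to 10.9 kcal/mol above the separated molecules, in electronic energy at B3LYP-D3(BJ)/def2-SVP in the gas phase. Taking the levels in the same order, the calculation next has a barrier that comes to 19.8 kcal/mol above the separated molecules, in electronic energy at B3LYP/def2-SVP//B3LYP-D3(BJ)/def2-SVP in the gas phase. The pair that shares a basis set comes after that, opening with a barrier that comes to 20.2 kcal/mol above the separated molecules, in electronic energy at ωB97M-V/def2-TZVP//B3LYP-D3(BJ)/def2-SVP in the gas phase. Its second member stands at a barrier that comes to 22.5 kcal/mol above the separated molecules, in electronic energy at ωB97X-D/def2-TZVP//B3LYP-D3(BJ)/def2-SVP in the gas phase.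

One question remains: what separates the two ends of the step, the two starting molecules and the ring? The geometry's own level assigns the step a -65.7 kcal/mol reaction energy between the separate, relaxed molecules of the two sides, in electronic energy at B3LYP-D3(BJ)/def2-SVP in the gas phase. Next in the order comes a -58.0 kcal/mol reaction energy between the separate, relaxed molecules of the two sides, in electronic energy at B3LYP/def2-SVP//B3LYP-D3(BJ)/def2-SVP in the gas phase. The pair that shares a basis set opens with a -56.2 kcal/mol reaction energy between the separate, relaxed molecules of the two sides, in electronic energy at ωB97M-V/def2-TZVP//B3LYP-D3(BJ)/def2-SVP in the gas phase. Its second member gives a -53.8 kcal/mol reaction energy between the separate, relaxed molecules of the two sides, in electronic energy at ωB97X-D/def2-TZVP//B3LYP-D3(BJ)/def2-SVP in the gas phase.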